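`C[Si](C)(C)/[CH:3]=[CH:7]/[CH2:6][B:8](Cl)Cl>>C[Si](C)(C)[C@H:3]([CH:7]=[CH2:6])[B:8](Cl)Cl`

`Fc1cc(F)cc(/[CH:3]=[CH:7]/[CH2:6][B:8](Cl)Cl)c1>>Fc1cc(F)cc([C@H:3]([CH:7]=[CH2:6])[B:8](Cl)Cl)c1`

The pair shown is made of two reactions of a single class: from left to right as drawn, a 1,3-borotropic shift of an allylboron compound each time.

Common to both reactions are the boron atom B8 with its two chlorine atoms and the three-carbon chain C3, C7, C6 that carries it. On the left-hand side of each stands an allylboron compound: B8 is bonded to the methylene carbon C6, and a double bond joins C3 to C7. On the right-hand side stands an isomer in which B8 is bonded to C3, and C6 is the methylene end of a vinyl group on C3. In both reactions B8-C3 forms and B8-C6 breaks; C6-C7 rises to a double bond and C7-C3 drops to a single bond. The one group changed is the substituent on C3. The trimethylsilyl member has a trimethylsilyl group there, bonded through silicon; the 3,5-difluorophenyl member has a 3,5-difluorophenyl group, bonded through a ring carbon, with its two fluorine atoms further off on the ring. On either side the group stands directly on C3, an atom whose bonds change: on the left-hand side three bonds separate C3 from B8, and on the right-hand side the group and B8 share C3.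

Lower means further towards the negative; at 1.0 kcal/mol or less apart, two reaction energies are too close to call; the level B3LYP-D3(BJ)/def2-SVP and electronic energy are common to the four reaction energies; right-hand side less left-hand side, taken between the reactant and the product, each at its lowest located minimum: that is either member's reaction energy; the four numbers rest on the structures optimised in the gas phase. Taken in the gas phase, the reaction energy is -5.6 kcal/mol in the trimethylsilyl member's case and 6.2 kcal/mol in the 3,5-difluorophenyl member's, so that the trimethylsilyl member lies 11.8 kcal/mol lower. For the reaction energy in a conductor-like polarizable continuum model of toluene the calculation returns -5.8 kcal/mol for the trimethylsilyl member and 6.4 kcal/mol for the 3,5-difluorophenyl member; the two differ by 12.2 kcal/mol, with the trimethylsilyl member the lower. Subtracting the trimethylsilyl member's reaction energy from the 3,5-difluorophenyl member's gives the energy of a formal exchange: the 3,5-difluorophenyl member's reaction forwards, the trimethylsilyl member's backwards. The shifts from the gas phase to the conductor-like model of toluene are -0.2 kcal/mol (the trimethylsilyl member) and +0.2 kcal/mol (the 3,5-difluorophenyl member); the difference reads +11.8 kcal/mol in the gas phase and +12.2 kcal/mol in the conductor-like model of toluene and so changes by 0.4 kcal/mol. The count for this class covers 88 pairs built from 89 reactions: the median shift of a reaction energy is 0.2 kcal/mol in size, the median change of a difference 0.2 kcal/mol; eight in ten differences change by 0.4 kcal/mol or less; 69 pairs can be ranked in the gas phase, and in the conductor-like model of toluene the ranking is unchanged in 69, reversed in none and lost, as too close, in none; this pair was itself counted. In the case of one more pair from this class, carry the difference in the gas phase over unchanged; eight times out of ten the difference in the conductor-like model of toluene lies within 0.4 kcal/mol of that; the lower member stays the lower in 69 of 69 pairs that can be ranked; single reaction energies are shifted no more than differences in this class: 0.2 kcal/mol against 0.2 kcal/mol in the median; the accuracy of the continuum model is not what these counts test. Held against that rule, this pair's difference changes by 0.4 kcal/mol, within the rule's 0.4 kcal/mol; the trimethylsilyl member stays the lower member, in the gas phase and in the conductor-like model of toluene.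

How often such an estimate holds was counted on some computed cases of the class; for further cases it may hold less often.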